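Student: How high is the barrier of this step, when one saddle point can be quoted with several numbers?

Tutor: Begin with the bonds in `C/[C:7]([CH3:5])=[CH:2]/[CH-:9][N+:1]#[C:3]c1ccncc1>>C[C:7](=[CH2:5])/[CH:2]=[CH:9]\[N:1]=[CH:3]\c1ccncc1`: H5-C5 breaks and H5-C3 forms. H5 leaves the methyl carbon C5 and ends on C3, the carbon that carries the ring. C5-C7 rises to a double bond, C2-C9 rises to a double bond, C7-C2 drops to a single bond, and N1-C3 drops from a triple to a double bond. On the left stand a formal plus charge on N1 and a formal minus charge on C9; on the right both are gone.

The step drawn here, read from left to right, is a [1,6] shift of hydrogen from a methyl group, cis to the dipole on the far carbon of the vinyl group, to the nitrile carbon of a C-vinyl nitrile ylide, giving a 2-azatriene.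

Three questions stay open. How high is the saddle point above the reactant? How does that height read in each kind of energy? From which point does the count start?

Unless something else is named, barriers are counted from the reactant at its lowest located minimum and given in electronic energy, in the gas phase, at ωB97M-V/def2-TZVP//B3LYP-D3(BJ)/def2-SVP. The step has a barrier that comes to 15.2 kcal/mol in electronic energy above the reactant at its lowest located minimum at ωB97M-V/def2-TZVP//B3LYP-D3(BJ)/def2-SVP in the gas phase.

Zero-point energy is the vibrational energy that a molecule keeps even in its lowest state. With that term included, the step has a barrier that comes to 13.1 kcal/mol in electronic energy with zero-point energy above the reactant at its lowest located minimum at ωB97M-V/def2-TZVP//B3LYP-D3(BJ)/def2-SVP in the gas phase. The swap has a size of its own: at B3LYP-D3(BJ)/def2-SVP in the gas phase, electronic energy with zero-point energy in place of electronic energy lowers the barrier, counted from the reactant at its lowest located minimum, by 2.1 kcal/mol.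

Enthalpy comes next, and the step shows a barrier that comes to 12.2 kcal/mol in enthalpy above the reactant at its lowest located minimum at ωB97M-V/def2-TZVP//B3LYP-D3(BJ)/def2-SVP in the gas phase. For the same swap of energies, at B3LYP-D3(BJ)/def2-SVP in the gas phase, enthalpy in place of electronic energy lowers the barrier, counted from the reactant at its lowest located minimum, by 3.0 kcal/mol.

Free energy follows, and the harmonic treatment brings a barrier that comes to 15.8 kcal/mol in free energy (harmonic, 1 atm) above the reactant at its lowest located minimum at ωB97M-V/def2-TZVP//B3LYP-D3(BJ)/def2-SVP in the gas phase. The treatment of low modes comes next, with a barrier that comes to 14.8 kcal/mol in free energy (low modes after Grimme, 1 atm) above the reactant at its lowest located minimum at ωB97M-V/def2-TZVP//B3LYP-D3(BJ)/def2-SVP in the gas phase. The standard state comes last, with a barrier that comes to 15.8 kcal/mol in free energy (harmonic, 1 M) above the reactant at its lowest located minimum at ωB97M-V/def2-TZVP//B3LYP-D3(BJ)/def2-SVP in the gas phase in the harmonic treatment and a barrier that comes to 14.8 kcal/mol in free energy (low modes after Grimme, 1 M) above the reactant at its lowest located minimum at ωB97M-V/def2-TZVP//B3LYP-D3(BJ)/def2-SVP in the gas phase beside it.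

Now the starting point. Every figure so far counts from the reactant at its lowest located minimum. The minimum at the reactant end of the path is a starting point of its own, and from there the step has a barrier that comes to 13.0 kcal/mol in electronic energy above the minimum at the reactant end of the path at ωB97M-V/def2-TZVP//B3LYP-D3(BJ)/def2-SVP in the gas phase.

Where does the step lead, with the former H5 bonded to C3 in `C=C(C)/C=C\N=C\c1ccncc1`? The step shows a reaction energy that comes to -18.1 kcal/mol in electronic energy between the minima at the two ends of the path at B3LYP-D3(BJ)/def2-SVP in the gas phase. The step has a reaction energy that comes to -24.6 kcal/mol in electronic energy between the minima at the two ends of the path at ωB97M-V/def2-TZVP//B3LYP-D3(BJ)/def2-SVP in the gas phase.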